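Both paths start from the same two molecules, the azide `C=C[N:5]=[N+:4]=[N-:8]` and the alkene `CCC/[CH:7]=[CH:2]\C`. Both also do the same job on them. The two end nitrogens of the azide, N5 and N8, each take one carbon of the alkene's double bond, C2 or C7, while the middle nitrogen, N4, stays between them. A ring of five atoms closes, made of the three nitrogens and the two alkene carbons. In the drawn ring, N5-N4 is a single bond, N5 keeps its vinyl group, and the old carbon-carbon double bond has become a single bond inside the ring.

The trouble for anyone who wants just one ring is that neither partner is symmetrical. On the alkene, C2 bears a methyl group and C7 bears a propyl group. On the azide, N5 bears the vinyl group and N8 is the bare end. Two pairings are open, and each one gives its own ring.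

Path 2 is drawn as `C=C[N:5]=[N+:4]=[N-:8].CCC/[CH:7]=[CH:2]\C>>C=C[N:5]1[N:4]=[N:8][C@H:2](C)[C@@H:7]1CCC`. Here N5-C7 forms and N8-C2 forms. The nitrogen with the vinyl group ends up joined to the carbon with the propyl group, and the product is `C=CN1N=N[C@H](C)[C@@H]1CCC`.

Path 1 is drawn as `C=C[N:5]=[N+:4]=[N-:8].CCC/[CH:7]=[CH:2]\C>>C=C[N:5]1[N:4]=[N:8][C@@H:7](CCC)[C@H:2]1C`. Here N5-C2 forms and N8-C7 forms. The nitrogen with the vinyl group now ends up joined to the carbon with the methyl group, and the product is `C=CN1N=N[C@@H](CCC)[C@H]1C`.

Same atoms, same ring size, two pairings. That leaves three plain questions. How far have the new bonds come when each path reaches its transition state? How high is each barrier? And does anything set the two transition states apart?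

On both paths the reacting atoms form a ring of five atoms at the transition state, and the new bonds can be followed through their bond orders: the bond orders are of Wiberg's kind, in the IAO basis, at B3LYP-D3(BJ)/def2-SVP. Start with the pairing of path 2, where N5-C7 stands at 31% of its change in bond order at the transition state of path 2, and N8-C2 stands at 37% of its change in bond order. Turning to the other pairing, N5-C2 stands at 30% of its change in bond order at the transition state of path 1, and N8-C7 stands at 38% of its change in bond order. Seen against the whole journey from the two molecules to the ring, the transition state is early in both paths.

Now for the heights, which are what a chemist choosing between two rings looks at next. For all the energies that come, here the level is ωB97M-V/def2-TZVP//B3LYP-D3(BJ)/def2-SVP in the gas phase, energies are told in electronic energy and a barrier is measured from the separated molecules, save where something else is named. With both transition states in hand, the barrier in electronic energy above the separated molecules at ωB97M-V/def2-TZVP//B3LYP-D3(BJ)/def2-SVP in the gas phase on path 1, 20.2 kcal/mol, and that on path 2, 20.2 kcal/mol, are about the same. Put as a gap between the two, the barrier in electronic energy above the separated molecules at ωB97M-V/def2-TZVP//B3LYP-D3(BJ)/def2-SVP in the gas phase of path 2 and that of path 1 lie 0.0 kcal/mol apart, which counts as about the same. On these numbers, path 2 and path 1 lie too close to name a winner.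

What about the transition states themselves, with their two different pairings of nitrogen and carbon? Set side by side, the two paths are about the same in the mean share of their change in bond order that the two forming bonds have made and the synchronicity, all at the transition state.

The two rings are the next place to look. They carry the same groups on the same ring, with the pairing swapped, and each lies at its own energy relative to the starting molecules. Comparing the two sides of the reaction, the reaction energy in electronic energy between the separate, relaxed molecules of the two sides at ωB97M-V/def2-TZVP//B3LYP-D3(BJ)/def2-SVP in the gas phase on path 1, -34.1 kcal/mol, and that on path 2, -34.1 kcal/mol, are about the same.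

One last look goes to the method that made the geometries, taken on its own. The barrier in electronic energy above the separated molecules at B3LYP-D3(BJ)/def2-SVP in the gas phase on path 1, 13.6 kcal/mol, and that on path 2, 13.6 kcal/mol, are about the same.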